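`C1[C@H](O)CC(C)([C@@H](/[CH:5]=[CH:9]/C(=O)C)C=1C)C.[CH:2]1[CH:7]=[CH:1]C[CH:8]=1.c1(Nc2c(Nc3ccccc3)c(c2=O)=O)ccccc1`

Let us write the step up and look for C5-C1 and C9-C8, the bonds we have to make: `C1[C@H](O)CC(C)([C@@H](/[CH:5]=[CH:9]/C(=O)C)C=1C)C.[CH:2]1[CH:7]=[CH:1]C[CH:8]=1.c1(Nc2c(Nc3ccccc3)c(c2=O)=O)ccccc1>>O=C(C)[C@@H:9]1[C@@H:8]2[CH:2]=[CH:7][C@@H:1](C2)[C@H:5]1[C@H]1C(=C[C@@H](CC1(C)C)O)C.c1cccc(c1)Nc1c(Nc2ccccc2)c(=O)c1=O`. The drawing shows a Diels-Alder reaction of an unsaturated carbonyl compound with a squaramide beside it.

Nothing drawn comes apart outright. Instead, C9-C5 becomes a single bond, C1-C7 and C2-C8 drop to single bonds, and C7-C2 becomes a double bond. Now the neighbours of the reacting atoms. C9 carries the acetyl group, and C5 carries the ring of the substrate. That ring has six carbons, with a hydroxyl group, a double bond of its own and a carbon bearing two methyl groups. In the cyclopentadiene, the methylene carbon joins C1 and C8. The diphenylsquaramide stands on both sides of the arrow, unchanged as drawn. The neural network potential OrbMol v2 supplied energies and geometries. The potential approximates ωB97M-V with def2-TZVPD. Energies and geometries both carry a correction from a small network trained on similar steps at the potential's target DFT level.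

With such different groups on C9 and C5, are C5-C1 and C9-C8 equally long at the saddle point, and if they differ, which is the shorter? C9-C8 at the saddle point, 2.44 Å, is longer than C5-C1, 2.06 Å. We set beside these C5-C1 measuring 1.57 Å at the product end of the path and C9-C8 measuring 1.58 Å at the path's end.

Let us turn from distances to the electrons shared between these atoms. GFN2-xTB gave the bond orders, of Wiberg's kind. What do the new bonds look like at the transition state? We read a bond order of 0.40 for C5-C1 in the transition structure and a bond order of 0.19 for C9-C8. And the bonds of the substrate and the cyclopentadiene that change? The alkene of the substrate has a bond order of 1.42 for C9-C5. Around the cyclopentadiene we have a bond order of 1.43 for C1-C7, a bond order of 1.38 for C7-C2 and a bond order of 1.53 for C2-C8.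

How high is the climb, and where does the step finish? For the energies, numbers mean gas-phase electronic energy, counted from the minimum on the reactant side; at the reactant end the molecules lie together as one complex. The calculation returns an 18.4 kcal/mol barrier. Across the arrow we note a -20.2 kcal/mol reaction energy from start to end of the path, where the products remain together as one complex. The start is one located arrangement of the partners, in one conformer, which need not be the lowest. Not drawn is a hydrogen bond at all three points, from a hydrogen on nitrogen of the diphenylsquaramide to a carbonyl oxygen (two bonds from C9). A hydrogen bond that is not drawn joins another hydrogen on nitrogen of the diphenylsquaramide to a carbonyl oxygen (two bonds from C9) at all three points. The carbonyl group on the alkene lies under the diene (endo), and the other approach is not told here.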